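`COC(=O)[C:1]1=[C:2](Cl)[O:4][C:10](=[O:9])[C:8]1=[O:3]>>COC(=O)[C:1]([C:2](Cl)=[O:4])=[C:8]=[O:3].[C-:10]#[O+:9]`

`COC(=O)[C:1]1=[C:2](Br)[O:4][C:10](=[O:9])[C:8]1=[O:3]>>COC(=O)[C:1]([C:2](Br)=[O:4])=[C:8]=[O:3].[C-:10]#[O+:9]`

One class holds both reactions shown: taken from left to right as drawn, either one is a loss of carbon monoxide from a furan-2,3-dione to an alpha-oxoketene.

In the chloro member and the bromo member alike, one molecule stands on the left-hand side, and it holds a five-membered ring. Its ring atoms are C1, C2, O4, C10 and C8; C10 bears O9 and C8 bears O3 as carbonyl oxygens, and C1 bears the methyl ester group. On the right-hand side stand two molecules: an open-chain alpha-oxoketene, in which C1 bears the ester group, C2 and C8, and carbon monoxide, made up of C10 and O9. The bond changes are the same in both reactions. O4-C10 breaks and C10-C8 breaks, and the right-hand side has no ring. C1-C2 drops to a single bond. O4-C2 rises to a double bond, giving a carbonyl at C2. C8-C1 rises to a double bond, and C8 is the ketene carbon on the right-hand side. C10-O9 rises to a triple bond. The one group changed is the halogen on C2: chlorine in the chloro member, bromine in the bromo member. On the left-hand side it sits on the ring carbon C2, an atom whose bonds to C1 and O4 change and a neighbour of O4, which loses C10. On the right-hand side it sits on C2 as the carbonyl carbon beside C1.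

A reaction energy is, for both members, the difference between the separate, relaxed molecules of the two sides, left-hand side subtracted from right-hand side; lower means further towards the negative; at 1.0 kcal/mol or less apart, two reaction energies are too close to call; the structures of reactants and products were optimised once, at B3LYP-D3(BJ)/def2-SVP, and both levels use them; the four reaction energies are electronic energies, computed for the gas phase.

The reaction energies at B3LYP-D3(BJ)/def2-SVP are 6.5 kcal/mol (the chloro member) and 6.0 kcal/mol (the bromo member), 0.5 kcal/mol from each other: no lower member is named.

At B3LYP-D3(BJ)/def2-TZVP, 1.0 kcal/mol is computed as the reaction energy of the chloro member, -0.2 kcal/mol as that of the bromo member; the difference comes to 1.2 kcal/mol, and the lower value belongs to the bromo member.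

Subtracting the chloro member's reaction energy from the bromo member's gives the energy of a formal exchange: the bromo member's reaction forwards, the chloro member's backwards.

The step from B3LYP-D3(BJ)/def2-SVP to B3LYP-D3(BJ)/def2-TZVP changes the reaction energy of the chloro member by -5.5 kcal/mol and that of the bromo member by -6.2 kcal/mol; the difference between the two changes by 0.7 kcal/mol, from -0.5 kcal/mol to -1.2 kcal/mol.

Within the class (345 counted pairs from 238 reactions), by size, reaction energies shift by 6.5 kcal/mol in the median and differences change by 0.3 kcal/mol; eight in ten differences change by no more than 0.7 kcal/mol; a lower member is named at B3LYP-D3(BJ)/def2-SVP in 200 pairs; at B3LYP-D3(BJ)/def2-TZVP that member stays lower in 190, gives way in none, and the call is too close in 10; the pairs counted for the class include this pair.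

On a further pair from this class, no correction is applied: the difference at B3LYP-D3(BJ)/def2-SVP is taken over at B3LYP-D3(BJ)/def2-TZVP, and eight times out of ten that misses by 0.7 kcal/mol or less; the lower member stays the lower in 190 of 200 pairs that can be ranked; for a single reaction energy the median shift is 6.5 kcal/mol: at least twice a difference's 0.3 kcal/mol; the counts compare one setting with the other and give no verdict on either level.

For this pair the rule is off by 0.7 kcal/mol, a miss within the 0.7 kcal/mol that covers eight pairs in ten; no ranking can be given at B3LYP-D3(BJ)/def2-SVP; at B3LYP-D3(BJ)/def2-TZVP the bromo member is the lower.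

How often such an estimate holds was counted on some computed cases of the class; for further cases it may hold less often.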